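The drawing opens at a methoxy group: `COc1ccc([C@H]2C[C:2](=[O:4])c3cc(Br)cc(Br)c3N2)cc1.[IrH+:1]<-1<-2<-3<-4<-5(<-[c]6(C)[c]1([c]2(C)[c]3([c-]46C)C)C)[O:3]CC[NH:6]5C>>COc1ccc([C@H]2C[C@@H:2]([OH:4])c3cc(Br)cc(Br)c3N2)cc1.[Ir+:1]<-1<-2<-3<-45([O:3]CC[N:6]5C)<-[c]5([c-]1(C)[c]2(C)[c]3(C)[c]54C)C`. That group sits on a benzene ring, and this ring joins a stereocentre in a six-membered ring. Walking round that ring, we pass an amine nitrogen bearing its hydrogen, the stereocentre, a methylene carbon and the ketone carbon C2 with its oxygen O4. The ring is fused to a second benzene ring carrying two bromine atoms. The origin of energies and geometries is OrbMol v2, a neural network potential. Across the gap lies the metal, Ir1. An arrow in the drawing marks a ligand atom that lends electrons to the metal, and arrows from neighbouring carbons stand for one side-on hold. At the start Ir1 holds pentamethylcyclopentadienyl and an amino alkoxide, and at the start and at the end the two molecules make up a single complex. Ir1 also bears H1, while N6, joined to O3 through a two-carbon chain and carrying a methyl group, bears H6. The charges drawn on the metal and on its ring cancel, and the complex is neutral. As the drawing has it, C2-H1 and O4-H6 form, and Ir1-H1 and N6-H6 break. The step is the reduction of a carbonyl group by an iridium hydride and the amine bound beside it. In the end drawing C2 is a stereocentre bearing a hydroxyl group, and Ir1 still holds O3 and N6.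

How far has H1 travelled between Ir1 and C2 in the transition structure, where is H6 by then, and what happens around the metal and the carbonyl group? In the reactant form Ir1-H1 is 1.59 Å, at the transition state 1.97 Å. N6-H6 is 1.02 Å in the reactant form and 1.16 Å at the saddle point. C2-H1 moves from 1.20 Å in the transition structure to 1.10 Å in the product form, and in the product form O4-H6 comes to 0.98 Å. At the transition state the hydride lies nearer to carbon than to the metal but still bridges both, and the proton is on the move, and the angle Ir1-H1-C2 is 155° at the transition state. No length is given for O4-H6 at the saddle, where the method is less sure. At the transition state O4-C2 measures 1.33 Å; it is 1.22 Å in the reactant form and 1.41 Å in the product form. At the transition state Ir1-N6 reads 2.10 Å; it is 2.16 Å in the reactant form and 1.97 Å in the product form. Ir1-O3 passes from 2.08 Å in the reactant form to 2.00 Å in the transition state and to 1.97 Å in the product form.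

What does the climb cost, and where does the second minimum lie? OrbMol v2 imitates ωB97M-V/def2-TZVPD; a small network trained at that level on similar steps corrected the electronic energies. Zero-point energy is left out of the electronic energies, while a hydrogen moves in this step. Gas-phase electronic energy is meant, measured from the first minimum. The step needs a climb of 18.2 kcal/mol to the saddle point. A single conformer and arrangement of the partners was followed, and a lower one is not ruled out. The second minimum sits 5.0 kcal/mol above the first, which leaves 13.2 kcal/mol for the reverse step.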